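A: Here is the structure: `O=C(NC1CCCCC1)[C@H:4](n1c(-c2ccc(Cl)cc2)nc2ccccc21)[CH:2]1[CH2:1][CH2:7][O:6][CH2:5][CH2:3]1`.

B: Start at the cyclohexyl ring. One of its carbons carries the amide nitrogen, and the amide carbonyl leads on to C4.

A: C4 holds a benzimidazole through a ring nitrogen, and that benzimidazole carries a chlorophenyl group on the carbon between its nitrogens. C4 also bonds to C2.

B: C2 belongs to the ring C1-C7-O6-C5-C3-C2, with the oxygen O6 opposite C2.

A: What moves there?

B: The motion is a tetrahydropyran ring moving out of its chair.

A: Where do the numbers come from?

B: Behind both energies and geometries stands OrbMol v2, a neural network potential.

A: What did the forecast say?

B: The forecaster began from the bare ether ring and reasoned that leaving the chair meant passing through a region where several ring torsions were nearly eclipsed at once. The forecaster judged that the oxygen, carrying no hydrogens, made eclipsing around C7-O6 and O6-C5 cheaper, while the shorter carbon-oxygen bonds tightened the ring, and that these two nearly cancelled, leaving barrier and end point near those of cyclohexane. The group on C2 was thought to need no axial position, as the twist-boat offered a pseudo-equatorial site there, and so to add little to the end point. On the way up, the forecaster reasoned, the flattening at C2 altered the torsions around C2-C4 and brought hydrogens on C1 and C3 toward the benzimidazole and the carbonyl, adding a little to the barrier. Lost contact between the ring and the aryl system was set aside as minor, as the substituent could rotate to relax. The forecaster settled on a barrier just above the parent value and an end point near the parent value.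

A: And the calculation?

B: A chair lies at the start and a twist-boat at the end. In the chair, C4 on C2 is equatorial.

A: On which scale is the barrier counted?

B: Barriers count from the starting minimum, in gas-phase electronic energy, where nothing else is named. The ring makes a climb of 10.0 kcal/mol in electronic energy to the saddle point, and the thermal treatment gives a barrier of 9.8 kcal/mol in free energy at 298 K, Grimme's treatment of low modes. The barrier is that of a single starting conformer.

A: And the far end?

B: Counted from the start, the final form is 4.9 kcal/mol higher in electronic energy. The free energy of the step at 298 K comes to 4.9 kcal/mol. The twist-boat faces a barrier of 5.1 kcal/mol in electronic energy for the way back. In the chair the ring's puckering amplitude is 0.57 Å, at the top of the barrier 0.60 Å, in the twist-boat 0.80 Å.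

A: What was the model built to copy?

B: The potential was fitted to ωB97M-V with def2-TZVPD.

A: Does the path run on through the whole inversion?

B: The step ends short of the inverted chair, which was not computed.

A: And the verdicts on the forecast?

B: For the barrier in electronic energy the forecast came to 10.8 kcal/mol, 0.8 kcal/mol too high. The guess for the end minus the start in electronic energy, 5.8 kcal/mol, lay 0.9 kcal/mol too high.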